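Two carbons and one nitrogen carry groups at the reacting atoms in the reaction as drawn, `COC(=O)[C:8]#[N+:3][N-:1]C.c1coc([C:2]#[N:5])n1>>COC(=O)[c:8]1[n:3][n:1](C)[c:2](-c2ncco2)[n:5]1`.

As drawn, from left to right, this step is a 1,3-dipolar cycloaddition of a nitrile imine to a nitrile.

What does the nitrile imine bring? In `C[N-:1][N+:3]#[C:8]C(=O)OC` the reacting atoms form a chain of three: C8, N3 and N1. C8 bears the methyl ester group, attached through its carbonyl carbon, and is drawn with a triple bond to N3. N3 carries a formal positive charge and has no substituent of its own. N1 carries a formal negative charge and bears a methyl group.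

What does the nitrile bring? In `[N:5]#[C:2]c1ncco1` the reacting atoms are C2 and N5, joined by a triple bond. N5 is the terminal atom of the molecule and bears nothing further. C2 is attached to an oxazole ring, at the ring carbon that stands between the ring oxygen and the ring nitrogen.

Which bonds are new? Two bonds form. C8-N5 joins the carbon bearing the ester group to the terminal nitrogen of the nitrile. N1-C2 joins the nitrogen bearing the methyl group to the nitrile carbon. At the transition state the reacting atoms form a ring of five atoms.

What becomes of the two triple bonds? C8-N3 and N5-C2 are each drawn triple in the reactants, and each stands as a ring bond in the product.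

What is new in `COC(=O)[c:8]1[n:5][c:2](-c2ncco2)[n:1](C)[n:3]1`? It holds a new five-membered ring, made up of C8, N3, N1, C2 and N5, and no formal charge remains. The ester group now stands on a ring carbon, as does the oxazole ring, and the methyl group on a ring nitrogen.

Electronic energies in the gas phase, barriers from the separated molecules; both levels on geometries from B3LYP-D3(BJ)/def2-SVP.

From B3LYP-D3(BJ)/def2-SVP to B3LYP-D3(BJ)/def2-TZVP this step's barrier goes from 2.7 kcal/mol to 6.7 kcal/mol: by +4.0 kcal/mol.

The class's own record, 32 steps computed alike: a median move of +3.3 kcal/mol, eight of ten from +2.6 kcal/mol to +4.2 kcal/mol: this step lies inside that span.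

What to allow for on a next step of this class computed alike: 0.9 kcal/mol around the barrier at B3LYP-D3(BJ)/def2-SVP with the class's median added, as in eight of ten or more of these steps.

For this step the sum is 6.0 kcal/mol and the barrier at B3LYP-D3(BJ)/def2-TZVP 6.7 kcal/mol: 0.7 kcal/mol apart, within the allowance; with nothing added the two barriers lie 4.0 kcal/mol apart; this step is one of the 32 steps counted.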